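Which bonds have to be made and broken in `C=[C:6]1[C-:9]=[C:8](C)[NH2+:2]1>>C=[C:6]=[C:9]=[C:8](C)[NH2:2]`: N2-C6, C9-C6?

The bonds that change in this step: a carbon-nitrogen bond breaks and a carbon-carbon single bond becomes a double bond; the members of its class, steps that start from one molecule, drawn from a public data set and recomputed here, share this pattern. Of a structure only the changing bonds, and which of them have an atom in common, decide on membership; 10 non-hydrogen atoms is the largest member's size.

What is the reactant? It is one molecule, built on a four-membered ring of N2, C6, C9 and C8. N2 bears two hydrogens and the formal positive charge, and it is bonded to both C6 and C8. C9 bears the formal negative charge and no hydrogen, and a ring double bond joins it to C8. C8 carries a methyl group. C6 carries a methylene end through a double bond outside the ring.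

What happens to the ring? N2-C6 breaks, and the four-membered ring opens between these two atoms. C9-C6 rises to a double bond.

What is new in the product? It is an open chain with three double bonds in a row, from the methylene end through C6 and C9 to C8. C6 and C9 each bear two double bonds and no other group. N2 is now a neutral amino group on C8, and the whole molecule is neutral.

Both barriers count from the minimum at the reactant end of the path, at B3LYP-D3(BJ)/def2-SVP in the gas phase, with geometries and harmonic frequencies of that level; in this class one molecule passes through the saddle point. Vibrations keep half a quantum each even at absolute zero: the zero-point energy; its change on the way to the saddle point goes into the barrier. In electronic energy the barrier is 3.2 kcal/mol, with zero-point energy 2.1 kcal/mol: this step's correction comes to -1.1 kcal/mol. 74 of this class's steps give a median correction of -1.1 kcal/mol; their middle four fifths span -1.4 kcal/mol to -0.7 kcal/mol; the step told here lies inside that range. On a further step of the class take 1.1 kcal/mol off the electronic barrier and keep a margin of 0.4 kcal/mol: that held in at least four of five counted steps. 3.2 kcal/mol less 1.1 kcal/mol leaves 2.1 kcal/mol; computed: 2.1 kcal/mol; the gap, 0.0 kcal/mol, lies inside the margin.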